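`C[Si](C)(C)[C:2]1=[CH:9][C@@H:4]2[O:1][C:11](=O)[C@H:7]1[CH:6]=[CH:8]2>>C[Si](C)(C)[c:2]1[cH:9][cH:4][cH:8][cH:6][cH:7]1.O=[C:11]=[O:1]`

`C[Si](C)(C)[C:2]1=[CH:9][C@@H:4]2[O:1][C:11](=O)[C@H:7]1[CH:6]=[C:8]2C(F)F>>C[Si](C)(C)[c:2]1[cH:9][cH:4][c:8](C(F)F)[cH:6][cH:7]1.O=[C:11]=[O:1]`

The pair shown is made of two reactions of a single class: from left to right as drawn, a retro-Diels-Alder loss of carbon dioxide from the bicyclic adduct of a 2-pyrone and an alkyne each time.

Swap the hydrogen on C8 of the hydrogen member for a difluoromethyl group and you have the difluoromethyl member; that is the single change between the two drawings. The left-hand side of each reaction is one bicyclic molecule. Its bridgeheads, C4 and C7, are linked by three bridges: C9 and C2, with the trimethylsilyl group on C2; C8 and C6; and the lactone bridge, in which O1 is bonded to C4, and C11, which also carries the carbonyl oxygen, is bonded to C7. The right-hand side of each is two molecules: a benzene ring carrying the trimethylsilyl group, and carbon dioxide, built from C11, O1 and the carbonyl oxygen.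

In both members C7-C11 breaks and C4-O1 breaks. Every bond on the right joins atoms already bonded on the left. O1-C11 rises to a double bond, and C7-C2, C7-C6, C9-C4 and C4-C8 gain double-bond character. The ring of C2, C9, C4, C8, C6 and C7 has its double bonds at C2-C9 and C6-C8 on the left and is a benzene ring on the right.

The difluoromethyl group stays on C8 on both sides. On the left, C8 is a ring carbon whose own ring bonds change, and it sits next to C4, one end of a bond that breaks. On the right, C8 is the ring carbon opposite C2, placing the difluoromethyl group para to the trimethylsilyl group.

One definition serves both members: right-hand side less left-hand side, taken between the separate, relaxed molecules of the two sides; reaction energies are ranked with their signs, the more negative being the lower, and not ranked at 1.0 kcal/mol or less apart; the structures of reactants and products were optimised once, in the gas phase, and both media use them; neither the kind of energy nor the level changes: each number is an electronic reaction energy at B3LYP-D3(BJ)/def2-SVP. The hydrogen member has a reaction energy of -45.2 kcal/mol in the gas phase, the difluoromethyl member one of -43.9 kcal/mol; the hydrogen member's reaction energy is the lower of the two, by 1.3 kcal/mol. For the reaction energy in a conductor-like polarizable continuum model of toluene the calculation returns -43.4 kcal/mol for the hydrogen member and -42.3 kcal/mol for the difluoromethyl member: the hydrogen member is lower in reaction energy by 1.1 kcal/mol. Subtracting the hydrogen member's reaction energy from the difluoromethyl member's gives the energy of a formal exchange: the difluoromethyl member's reaction forwards, the hydrogen member's backwards. The shifts from the gas phase to the conductor-like model of toluene are +1.8 kcal/mol (the hydrogen member) and +1.6 kcal/mol (the difluoromethyl member); the difference was +1.3 kcal/mol and becomes +1.1 kcal/mol: a change of 0.2 kcal/mol. In this class, where 326 pairs of 245 reactions are counted, 0.1 kcal/mol is the median size of a difference's change, 1.6 kcal/mol that of a reaction energy's shift; in eight pairs out of ten the change is 0.3 kcal/mol or less; ranking is possible in the gas phase for 247 pairs: in the conductor-like model of toluene the ranking comes out the same in 239, opposite in none, too close to call in 8; this pair was itself counted. On a further pair from this class, take the difference in the conductor-like model of toluene to be its value in the gas phase: within 0.3 kcal/mol of that value eight times out of ten; of the 247 ranked pairs the ranking survives in 239; one reaction energy alone shifts by 1.6 kcal/mol in the median, at least double the 0.1 kcal/mol of a difference; what is measured is the change of medium, not the error of the continuum model. Carried over unchanged, this pair's difference would be off by 0.2 kcal/mol, within the 0.3 kcal/mol allowed; in the gas phase as in the conductor-like model of toluene, the lower reaction energy belongs to the hydrogen member.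

How often such an estimate holds was counted on some computed cases of the class; for further cases it may hold less often.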